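`CC[C:1]#[N+:5][O-:2].CSC1=CC(=O)[CH:8]=[CH:6]C1=O`

Notes to self on one step, so I can rebuild it later from the drawing alone.

An ethyl group sits on C1 of the nitrile oxide. C1 is triple-bonded to N5, which carries the formal plus charge, and N5 carries O2, which has the formal minus charge. The other molecule is a six-membered ring with two carbonyl groups and a methylthio group. In that ring C6 and C8 are the two carbons of the unsubstituted double bond: each bears one hydrogen, and each has a carbonyl carbon as its ring neighbour. The methylthio group stands on the other ring double bond, two ring bonds away from C6 and three from C8.

The whole step as drawn: `CC[C:1]#[N+:5][O-:2].CSC1=CC(=O)[CH:8]=[CH:6]C1=O>>CC[C:1]1=[N:5][O:2][C@@H:6]2C(=O)C(SC)=CC(=O)[C@H:8]12`.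

As drawn, from left to right, this step is a 1,3-dipolar cycloaddition of a nitrile oxide to an alkene.

Two bonds form, C1-C8 and O2-C6, and the new five-membered ring runs C1, N5, O2, C6, C8. C8-C6 drops to a single bond. C1-N5 is drawn triple on the left and double on the right. The ethyl group stays on C1, and the carbonyl groups, the methylthio group and the ring's other double bond are drawn unchanged on the right.

Conventions for the numbers below. The setting, unless another is named: electronic energy, B3LYP-D3(BJ)/def2-SVP, the gas phase, with a barrier measured from the complex of the two partners. The bond orders are of Wiberg's kind, in the IAO basis and the charges are IAO charges.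

Start with the atoms C1, C8, O2 and C6: at 3% of the stretch of the path in which the bonds change, the electronic energy at B3LYP-D3(BJ)/def2-SVP in the gas phase is 6.1 kcal/mol above the complex of the two partners, with C1-C8 at 2.58 Å (bond order 0.06), O2-C6 at 2.56 Å (0.06).

Where does the transition state lie? The transition state comes at 39% of the stretch of the path in which the bonds change.

What do these four atoms show at that point? At 39% of the stretch of the path in which the bonds change, the electronic energy at B3LYP-D3(BJ)/def2-SVP in the gas phase is 13.3 kcal/mol above the complex of the two partners, with C1-C8 at 2.12 Å (bond order 0.34), O2-C6 at 2.25 Å (0.24).

How high is that saddle point? The climb comes out as a 13.3 kcal/mol barrier at B3LYP-D3(BJ)/def2-SVP in the gas phase, in electronic energy, above the complex of the two partners, with a 15.7 kcal/mol barrier at ωB97M-V/def2-TZVP//B3LYP-D3(BJ)/def2-SVP in the gas phase, in electronic energy, above the complex of the two partners standing beside it.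

How far have the two forming bonds come at the transition state? The two forming bonds have made 31% of their change in bond order at the transition state, on average: by that measure (under 40% early, over 60% late) it is early; where it lies on the way, in per cent of the stretch, is another measure.

Along the path the bonds change in one stage.

Now C1, C8, O2 and C6 again, at the close of the stretch: at 99% of the stretch of the path in which the bonds change, the electronic energy at B3LYP-D3(BJ)/def2-SVP in the gas phase is 19.0 kcal/mol below the complex of the two partners, with C1-C8 at 1.55 Å (bond order 0.93), O2-C6 at 1.59 Å (0.83).

The path goes on beyond the point at 99% of that stretch: the energy there is still 4.1 kcal/mol above the minimum at the product end of the path.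

For the whole step the calculation gives a -23.1 kcal/mol reaction energy at B3LYP-D3(BJ)/def2-SVP in the gas phase, in electronic energy, between the minima at the two ends of the path. With the geometries unchanged, a better level, ωB97M-V/def2-TZVP, gives this step a reaction energy of -32.5 kcal/mol.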